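Which bonds change in `COC(OC)[C:6]1=[CH:1][CH:9]=[CH:4][CH2:5][S:8](=O)(=O)[CH2:3]1>>COC(OC)[C:6](/[CH:1]=[CH:9]\[CH:4]=[CH2:5])=[CH2:3].O=[S:8]=O`, and what is each molecule on the two sides?

Start with what the drawing puts around the reacting atoms. S8 carries two oxygens, each joined to it by a double bond, and it is bonded to two ring carbons, C3 and C5. Each of these two carbons bears two hydrogens. The neighbour of C3 is C6, which holds the dimethoxymethyl group: one carbon with a hydrogen and two methoxy groups. The neighbour of C5 is C4, which bears one hydrogen.

As drawn, from left to right, this step is a cheletropic loss of sulfur dioxide from a 2,7-dihydrothiepine 1,1-dioxide to a hexa-1,3,5-triene whose middle double bond is cis along the chain.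

The starting molecule has a ring of seven atoms, six carbons and one sulfur. In that ring, C1-C6 and C4-C9 are the double bonds, and the single bond C1-C9 joins them. The product side holds two molecules. One is sulfur dioxide, made of S8 and its two oxygens. The other is an open chain of six carbons, running C5, C4, C9, C1, C6, C3, with the dimethoxymethyl group on C6 and a methylene end at C5 and at C3. C5-S8 breaks, and C3-S8 breaks. C1-C6 drops to a single bond, and C4-C9 drops to a single bond. C5-C4 rises to a double bond, C9-C1 rises to a double bond, and C6-C3 rises to a double bond.

A reaction energy is the difference between the separate, relaxed molecules of the two sides; the comparison is of electronic energies in the gas phase; one set of geometries, optimised at B3LYP-D3(BJ)/def2-SVP, serves both levels. From B3LYP/def2-SVP to B3LYP-D3(BJ)/def2-SVP this step's reaction energy goes from 7.6 kcal/mol to 17.9 kcal/mol; that is a shift of +10.3 kcal/mol. Within the class, over 137 counted steps, the median shift is +8.9 kcal/mol and eight of ten fall between +8.4 kcal/mol and +9.9 kcal/mol; this step, one of those counted, lies over that span. With a further step of this class in hand, add 8.9 kcal/mol to its reaction energy at B3LYP/def2-SVP to estimate the one at B3LYP-D3(BJ)/def2-SVP, with a margin of 1.0 kcal/mol, that span's farthest reach from its median; that margin is on the change of level alone. This step by the rule: 7.6 kcal/mol plus 8.9 kcal/mol comes to 16.5 kcal/mol; the value computed at B3LYP-D3(BJ)/def2-SVP is 17.9 kcal/mol, 1.4 kcal/mol away, outside the margin.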